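Pair to keep: `CCOC(=O)C[C:4](=[O:5])[CH2:8][SiH3:1]>>CCOC(=O)C[C:4]([O:5][SiH3:1])=[CH2:8]` and `COC(=O)CC[C:4](=[O:5])[CH2:8][SiH3:1]>>COC(=O)CC[C:4]([O:5][SiH3:1])=[CH2:8]`. The two reactions drawn here belong to one class: read from left to right, each is a 1,3-shift of a silyl group from carbon to oxygen.

What stays the same in both is the reacting core. Each reactant is a ketone: C4 carries O5 by a double bond, and on one side C4 is joined to the methylene carbon C8, which bears the silyl group through Si1. In the ethoxycarbonyl member and the (methoxycarbonyl)methyl member alike, the Si1-O5 bond forms and the Si1-C8 bond breaks in the same step. C8-C4 rises to a double bond and C4-O5 drops to a single bond.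

On the other side of C4 sits a second methylene carbon, unlabelled, and that is where the two members part. In the ethoxycarbonyl member it carries an ethoxycarbonyl group; in the (methoxycarbonyl)methyl member it carries a (methoxycarbonyl)methyl group. This is the one changed group, and it sits on the atom next to C4, off the reacting atoms themselves. The ester carbon stands two bonds from C4 in the ethoxycarbonyl member and three bonds from C4 in the (methoxycarbonyl)methyl member. Each product is an alkene with C8 as its methylene end and the silyl group on O5; the ester end stays as drawn.

The kind of energy and the medium stay the same throughout: electronic energy, in the gas phase; at 1.0 kcal/mol or less a gap counts as too close to call; one set of geometries, from B3LYP-D3(BJ)/def2-SVP, serves both levels; the two barriers have the same kind of zero: the reactant at its lowest located minimum. For the ethoxycarbonyl member the barrier at M06-2X/def2-TZVP is 30.2 kcal/mol, for the (methoxycarbonyl)methyl member it is 28.5 kcal/mol; the gap is 1.7 kcal/mol, and the lower barrier is the (methoxycarbonyl)methyl member's. At ωB97M-V/def2-TZVP, the ethoxycarbonyl member has a barrier of 29.1 kcal/mol and the (methoxycarbonyl)methyl member one of 28.1 kcal/mol; with 1.0 kcal/mol between the two, the barriers are too close to call. Going from M06-2X/def2-TZVP to ωB97M-V/def2-TZVP, the barrier of the ethoxycarbonyl member moves by -1.1 kcal/mol, that of the (methoxycarbonyl)methyl member by -0.4 kcal/mol; the gap, the (methoxycarbonyl)methyl member's barrier less the ethoxycarbonyl member's, goes from -1.7 kcal/mol to -1.0 kcal/mol: a move of 0.7 kcal/mol. Over 196 counted pairs, made of 185 reactions of this class, by size, the median move is 0.6 kcal/mol for a barrier and 0.2 kcal/mol for a gap, and eight gaps of ten move by 0.5 kcal/mol or less; counted over the 126 pairs whose gap is called at M06-2X/def2-TZVP: the same order at ωB97M-V/def2-TZVP in 118, the other order in none, too close to call in 8; the count takes in this pair too. When a further pair of the class is taken up, take the gap at M06-2X/def2-TZVP as the estimate of the gap at ωB97M-V/def2-TZVP, usually to within 0.5 kcal/mol; against a gap's 0.2 kcal/mol, a barrier's own median move is 0.6 kcal/mol: twice as much or more; what is counted is what the change of level does to a pair's gap, not the error of either level. For this pair the gap's move is 0.7 kcal/mol: beyond the 0.5 kcal/mol that covers eight cases of ten; the pair's order, called at M06-2X/def2-TZVP, comes too close to call at ωB97M-V/def2-TZVP.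

How often such an estimate holds was counted on some computed cases of the class; for further cases it may hold less often.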